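The path begins at its reactant end, with every bond as drawn on the left of `[BH3-:6][NH3+:4].Fc1cccc(C[CH:1]=[O:3])c1>>[BH2:6][NH2:4].Fc1cccc(C[CH2:1][OH:3])c1`. As drawn, from left to right, this step is a transfer of two hydrogens from an amine borane to a carbonyl group.

The amine borane `[BH3-:6][NH3+:4]` is a boron atom joined to a nitrogen atom, with a formal charge on each. B6 carries the negative charge and three hydrogens, among them H6. N4 carries the positive charge and three hydrogens, among them H4. Neither atom bears a carbon group: apart from each other, B6 and N4 have hydrogens as their only neighbours.

The second molecule, `Fc1cccc(C[CH:1]=[O:3])c1`, is an aldehyde. Its carbonyl carbon C1 is joined to O3 by a double bond and also bears one hydrogen and a methylene group. That methylene group links C1 to a six-membered benzene ring, and the ring carries a fluorine atom meta to the methylene group. C1 therefore has no ring atom directly attached, and the methylene carbon stands between C1 and the ring. O3 has C1 as its sole neighbour.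

Reading across the arrow, H6 passes from boron to carbon and H4 passes from nitrogen to oxygen. B6-H6 breaks and H6-C1 forms. H4-N4 breaks and H4-O3 forms. Two bonds thus form and two break in this one drawn step, and both hydrogens end up on the same carbonyl group, H6 on its carbon and H4 on its oxygen. C1-O3 drops to a single bond. B6-N4 is drawn as a single bond on both sides of the arrow.

On the right stand two neutral molecules. The alcohol `Fc1cccc(C[CH2:1][OH:3])c1` has C1 bearing O3, the methylene group, the former H6 and its original hydrogen, and O3 bearing the former H4 as a hydroxy group. The methylene group, the benzene ring and the fluorine atom are drawn unchanged from the aldehyde. The boron-nitrogen molecule `[BH2:6][NH2:4]` retains two hydrogens on B6 and two on N4, and the formal charges of the amine borane are gone from both atoms.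

A bond's progress is the share made of its change in Wiberg bond order from end to end of the path; the energies, electronic, in the gas phase, at B3LYP-D3(BJ)/def2-SVP, count from the complex of the two partners. 9.2 kcal/mol is the barrier, -18.5 kcal/mol the reaction energy. The saddle point has H4-O3 at 1.37 Å (bond order 0.29), H6-C1 at 1.38 Å (bond order 0.43), H4-N4 at 1.15 Å (bond order 0.61) and B6-H6 at 1.38 Å (bond order 0.50). The 97 steps of its class, computed alike, have a median of 38% for how far the four forming and breaking bonds have come at the saddle point, and eight of ten lie between 35% and 41%; here it is 39% on the mean: this step lies inside that span. Halved at the median of their reaction energies, -15.3 kcal/mol, these steps show a median of 38% at the saddle points of the more downhill half and of 39% in the other half: in this class the two halves do not part clearly; this step is of the more downhill half. Three classes, computed alike and ordered by their median reaction energies, each with that median and, behind it, the median of how far the bonds have come at its saddle points: a loss of carbon dioxide from a dioxazolone to an isocyanate (the Lossen type), 65 steps: -46.0 kcal/mol, 45%; this step's class, 97 steps: -15.3 kcal/mol, 38%; a four-electron ring opening of a 1-azetine, 284 steps: -6.2 kcal/mol, 46%.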